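What changes in this cycloaddition when the propyl group on the aldehyde is replaced by a difluoromethyl group?

Good question; start with the drawing, `C[C:5]1=[CH:7]CC[CH:1]=[CH:4]1.CCC[CH:3]=[O:9]>>CCC[C@@H:3]1[C@@H:7]2CC[C@@H:1]([CH:4]=[C:5]2C)[O:9]1`. The diene is `C[C:5]1=[CH:7]CC[CH:1]=[CH:4]1`, a six-membered ring with a methyl group on C5, and C5 stands next to the diene end C7. The aldehyde in this drawing is `CCC[CH:3]=[O:9]`: C3 is its carbonyl carbon, O9 its oxygen, and a propyl group sits on C3. The other member starts from `[O:9]=[CH:3]C(F)F`, with a difluoromethyl group on that same C3 and everything else unchanged. The varied group stands on an atom that gains a bond: C7-C3 forms, and C1-O9 forms at the oxygen next door. C3-O9 drops to a single bond, C7-C5 drops to a single bond, C4-C1 drops to a single bond, and C5-C4 rises to a double bond.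

What would one guess from these structures alone? The forecaster reasoned that the barrier would depend mainly on how low the empty orbital of the carbonyl would lie. It expected the propyl group to leave the aldehyde a poor partner. It expected the difluoromethyl group to pull electron density by induction and to make C3 markedly more electrophilic. The forecaster concluded that the difluoromethyl member would have the lower barrier. It guessed a size for the gap as well.

Time for the energies: unless something else is named, an energy here is an electronic energy at ωB97M-V/def2-TZVP on geometries from B3LYP-D3(BJ)/def2-SVP in the gas phase and a barrier is counted from the separated molecules. Each member's transition state is the exo one; the endo paths are not compared here. The blind forecast that the difluoromethyl member would have the lower barrier holds: the barrier in electronic energy above the separated molecules at ωB97M-V/def2-TZVP//B3LYP-D3(BJ)/def2-SVP in the gas phase for the difluoromethyl member, 17.6 kcal/mol, is lower than that for the propyl member, 25.9 kcal/mol. As for the width of the gap, the blind forecast of 6.0 kcal/mol for the gap by which the difluoromethyl member would lie below the other, both barriers taken in electronic energy above the separated molecules at ωB97M-V/def2-TZVP//B3LYP-D3(BJ)/def2-SVP in the gas phase, came out 2.3 kcal/mol too small. Read straight across the pair, the barrier in electronic energy above the separated molecules at ωB97M-V/def2-TZVP//B3LYP-D3(BJ)/def2-SVP in the gas phase of the propyl member lies 8.3 kcal/mol above that of the difluoromethyl member.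

Now take each transition state in turn and read the bonds. The charges are IAO charges and the bond orders are of Wiberg's kind, in the IAO basis, at B3LYP-D3(BJ)/def2-SVP. Begin with the bond at the changed atom, C7-C3, and set it beside C1-O9. At the transition state of the propyl member, C1-O9 is less advanced than C7-C3, and C7-C3 is further along than C1-O9 at the transition state of the difluoromethyl member. Now both structures side by side: the two members are about the same in the share of its change in bond order that C7-C3 has made, the share of its change in bond order that C1-O9 has made, the charge on C7, the charge on C1 and the charge on O9, all at the transition state.

The atom carrying the varied group remains to be read, and C3 is that atom. The charge on C3 at the transition state of the difluoromethyl member, 0.12 e, is more negative than that at the transition state of the propyl member, 0.16 e.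

The step ends in the products, `CCC[C@H:3]1[O:9][C@@H:1]2[CH:4]=[C:5](C)[C@H:7]1CC2` for the propyl member and `C[C:5]1=[CH:4][C@@H:1]2CC[C@H:7]1[C@@H:3](C(F)F)[O:9]2` for the difluoromethyl member, where C7-C3 and C1-O9 stand as single bonds. The reaction energy in electronic energy between the separate, relaxed molecules of the two sides at ωB97M-V/def2-TZVP//B3LYP-D3(BJ)/def2-SVP in the gas phase for the propyl member, -20.1 kcal/mol, is higher than that for the difluoromethyl member, -27.9 kcal/mol. Finally, the barrier in electronic energy above the separated molecules at B3LYP-D3(BJ)/def2-SVP in the gas phase for the difluoromethyl member, 11.5 kcal/mol, is lower than that for the propyl member, 20.1 kcal/mol.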